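In the labelled reaction `C[SiH:2](C)[C@H:7]1[CH:3]=[CH:1][CH:5]=[C:4]1c1ncco1>>C[SiH:2](C)[C@@H:3]1[CH:7]=[C:4](c2ncco2)[CH:5]=[CH:1]1`, a dimethylsilyl group and an oxazole ring stand on neighbouring carbons of a cyclopentadiene ring. C7 is the sole saturated ring carbon: it bears the silicon Si2 and one hydrogen. C4, one ring neighbour of C7, carries the oxazole ring, attached through the oxazole carbon that lies between its nitrogen and its oxygen. The other ring neighbour of C7 is C3, which bears a hydrogen and is drawn double-bonded to C1. C1 is joined to C5, and C5 is drawn double-bonded to C4, so the four carbons C3, C1, C5 and C4 form a diene whose two ends both meet C7. The silicon carries two methyl groups and one hydrogen, and all three stay on it through the step.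

Of the two ring carbons next to C7, the silicon takes up its new position on C3, the one without the oxazole ring. Si2-C3 forms and Si2-C7 breaks, so the silyl group passes to the adjacent ring atom and C3 becomes the saturated ring carbon, with silicon and one hydrogen on it. The double bonds of the ring change places in the same step: C7-C4 rises to a double bond and C1-C5 rises to a double bond, while C3-C1 drops to a single bond and C5-C4 drops to a single bond. The result is `C[SiH:2](C)[C@H:3]1[CH:1]=[CH:5][C:4](c2ncco2)=[CH:7]1`, again a ring of five carbons, in which C7 bears one hydrogen and C4 still carries the oxazole ring. The silyl group and the oxazole ring, neighbours in the reactant, now stand on ring carbons with C7 between them. No bond of the oxazole ring changes.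

No structure was relaxed in a solvent: each number there rests on single points at the gas-phase geometries and is set against the gas phase; energies are electronic, at B3LYP-D3(BJ)/def2-SVP, the barrier counted from the minimum at the reactant end of the path; 0.5 kcal/mol or less counts as about the same. The calculation gives the transfer of silicon from C7 to C3 a barrier of 14.4 kcal/mol in the gas phase. With the conductor-like model, acetonitrile lowers the barrier by 1.2 kcal/mol; toluene lowers it by 0.6 kcal/mol. With SMD, acetonitrile lowers the barrier by 1.3 kcal/mol; toluene lowers it by 0.5 kcal/mol: the second counts as about the same as in the gas phase. For each solvent the two continuum models, the conductor-like one and SMD, give barriers within 0.5 kcal/mol of each other. By charge is meant the IAO charge. The labelled atoms are, as drawn, the silicon Si2 and the five ring carbons C1, C3, C4, C5 and C7; at them Si2-C3 forms, Si2-C7 breaks, C7-C4 and C1-C5 rise to double bonds, and C3-C1 and C5-C4 drop to single bonds. The labelled atoms bear about as much charge, whatever its sign, at the transition state as at the reactant end of the path. In every 100 steps computed alike whose labelled atoms bear about as much charge, signs aside, at the transition state, acetonitrile in the conductor-like model lowers the barrier in 48, raises it in 17 and leaves it about the same in 35: this step belongs to the 48 with the lower barrier; in SMD acetonitrile lowers this step's barrier.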